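In `C/[CH:1]=[C:2](\O)[NH:3][C:8](=O)O>>[H]/[N:3]=[C:2](\O)[CH:1](C)[C:8](=O)O`, the bond to be made is C8-C1 and the bond to be broken is N3-C8. In this step, as in every member of its class, a carbon-carbon bond forms, a carbon-nitrogen bond breaks, a carbon-nitrogen single bond becomes a double bond and a carbon-carbon double bond becomes a single bond; the members are steps that start from one molecule, all from two public data sets and recomputed here. In the steps of one class the same bonds change and the same ones share an atom; the members have at most 10 non-hydrogen atoms.

What is the starting molecule? It is an open chain with N3 at its centre, a carbamic acid whose nitrogen also carries an alkenyl group. N3 is bonded to C8, the carboxyl carbon, which bears a doubly bonded oxygen and a hydroxyl group. N3 is also bonded to C2, which bears a hydroxyl group of its own and is double bonded to C1. C1 carries one hydrogen and the methyl group, and N3 carries one hydrogen.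

Which atoms take part in the change? C1 and C8 are the ends of the new bond, and C2 and N3 lie between them along the chain. N3-C2 rises to a double bond and C2-C1 drops to a single bond. At the saddle point the reacting atoms C1, C2, N3 and C8 form a ring of four atoms.

What is new in the product? C1 now bears C8 beside its methyl group and its hydrogen, which places a carboxylic acid on that carbon. C2 and N3 now make up an imidic acid group, with N3 a terminal imine nitrogen bearing its one hydrogen.

Measured from the minimum at the reactant end of the path, the two barriers share one level, B3LYP-D3(BJ)/def2-SVP, which also gave geometries and harmonic frequencies; the gas counts as ideal, 1 atm, 298.15 K; in this class one molecule passes through the saddle point. Three terms lead from the electronic barrier to the free energy of activation: zero-point energy, thermal enthalpy, and minus the temperature times the entropy, each as a change. This step's barrier goes from 56.7 kcal/mol in electronic energy to 54.7 kcal/mol in free energy: by -2.0 kcal/mol. 194 steps of the class are counted: their median correction is -1.7 kcal/mol, and four of five run from -3.4 kcal/mol to -0.6 kcal/mol; this step's correction lies inside that range. With only the electronic barrier of a further step in hand: take off 1.7 kcal/mol, keep 1.7 kcal/mol as margin; at least four of five counted steps lay inside. Tried on this step: 56.7 kcal/mol with 1.7 kcal/mol taken off comes to 55.0 kcal/mol; the calculation gives 54.7 kcal/mol: 0.3 kcal/mol off, inside the margin.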